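The question is how high the barrier of one step lies, and how far that number depends on what is quoted.

The step is drawn as `C[C:5](=O)[O:8][N-:7][C:6](=[O:9])[C:3]1(c2ccc([N+](=O)[O-])cc2)CC1>>C[C:5](=O)[O-:8].O=[N+]([O-])c1ccc([C:3]2([N:7]=[C:6]=[O:9])CC2)cc1`. The reactant holds a three-membered carbon ring. C3 is a member of that ring, and it also bears a phenyl ring with a nitro group and the carbonyl carbon C6. C6 carries O9 as its carbonyl oxygen and is joined to N7, which bears the formal negative charge. N7 is bonded in turn to O8, the oxygen that links it to the acetyl carbon C5. On the product side N7 stands on C3, C6 lies between N7 and O9, and O8 has left with C5 in a separate ion that carries the negative charge. Three drawn bonds are involved: C3-N7 forms, C3-C6 breaks and N7-O8 breaks. C6-N7 rises to a double bond. As drawn, from left to right, this step is a Lossen rearrangement of an O-acyl hydroxamate anion to an isocyanate and a carboxylate ion.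

How high does the saddle point of this step stand above the reactant? How does that height respond to the kind of energy, to the level of theory and to the medium?

In what comes, energies are given in electronic energy at ωB97M-V/def2-TZVP//B3LYP-D3(BJ)/ma-def2-SVP (with p functions on hydrogen) in a conductor-like polarizable continuum model of water and a barrier is counted from the reactant at its lowest located minimum, unless something else is named; the geometries were optimised in that medium too. On that footing the step has a barrier that comes to 30.2 kcal/mol in electronic energy above the reactant at its lowest located minimum at ωB97M-V/def2-TZVP//B3LYP-D3(BJ)/ma-def2-SVP (with p functions on hydrogen) in a conductor-like polarizable continuum model of water. The next kind of energy gives a barrier that comes to 27.3 kcal/mol in electronic energy with zero-point energy above the reactant at its lowest located minimum at ωB97M-V/def2-TZVP//B3LYP-D3(BJ)/ma-def2-SVP (with p functions on hydrogen) in a conductor-like polarizable continuum model of water. Beyond it stands a barrier that comes to 28.0 kcal/mol in enthalpy above the reactant at its lowest located minimum at ωB97M-V/def2-TZVP//B3LYP-D3(BJ)/ma-def2-SVP (with p functions on hydrogen) in a conductor-like polarizable continuum model of water. Free energy brings a barrier that comes to 25.6 kcal/mol in free energy (harmonic, 1 atm) above the reactant at its lowest located minimum at ωB97M-V/def2-TZVP//B3LYP-D3(BJ)/ma-def2-SVP (with p functions on hydrogen) in a conductor-like polarizable continuum model of water.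

The treatment of low modes after Grimme places the entropy of each vibration between that of a harmonic oscillator and that of a free rotor, nearer the rotor the softer the vibration, while zero-point energy and enthalpy stay harmonic. With that treatment the saddle point carries a barrier that comes to 26.4 kcal/mol in free energy (low modes after Grimme, 1 atm) above the reactant at its lowest located minimum at ωB97M-V/def2-TZVP//B3LYP-D3(BJ)/ma-def2-SVP (with p functions on hydrogen) in a conductor-like polarizable continuum model of water.

The standard state remains. The harmonic form then gives a barrier that comes to 25.6 kcal/mol in free energy (harmonic, 1 M) above the reactant at its lowest located minimum at ωB97M-V/def2-TZVP//B3LYP-D3(BJ)/ma-def2-SVP (with p functions on hydrogen) in a conductor-like polarizable continuum model of water. The form with treated low modes gives a barrier that comes to 26.4 kcal/mol in free energy (low modes after Grimme, 1 M) above the reactant at its lowest located minimum at ωB97M-V/def2-TZVP//B3LYP-D3(BJ)/ma-def2-SVP (with p functions on hydrogen) in a conductor-like polarizable continuum model of water.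

The level of theory is the next thing to vary. Keeping the structures of the saddle point and of the minima on both sides as B3LYP-D3(BJ)/ma-def2-SVP (with p functions on hydrogen) gave them, the barrier in electronic energy above the reactant at its lowest located minimum in a conductor-like polarizable continuum model of water is 26.1 kcal/mol at B3LYP-D3(BJ)/ma-def2-SVP (with p functions on hydrogen), 23.7 kcal/mol at B3LYP-D3(BJ)/def2-TZVP, 31.2 kcal/mol at M06-2X/def2-TZVP and 30.2 kcal/mol at ωB97M-V/def2-TZVP.

The medium comes last. The barrier, counted from the reactant at its lowest located minimum, falls by 3.1 kcal/mol on the way from the gas phase into a conductor-like polarizable continuum model of dichloromethane, at B3LYP-D3(BJ)/ma-def2-SVP (with p functions on hydrogen), both on the geometries optimised in a conductor-like polarizable continuum model of water, in electronic energy. Then the barrier, counted from the reactant at its lowest located minimum, falls by 3.6 kcal/mol on the way from the gas phase into a conductor-like polarizable continuum model of acetonitrile, at B3LYP-D3(BJ)/ma-def2-SVP (with p functions on hydrogen), both on the geometries optimised in a conductor-like polarizable continuum model of water, in electronic energy. And the barrier, counted from the reactant at its lowest located minimum, falls by 3.7 kcal/mol on the way from the gas phase into a conductor-like polarizable continuum model of water, at B3LYP-D3(BJ)/ma-def2-SVP (with p functions on hydrogen), both on the geometries optimised in a conductor-like polarizable continuum model of water, in electronic energy.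

What remains is where the step leads. The path shows a -34.5 kcal/mol reaction energy in electronic energy between the minima at the two ends of the path at B3LYP-D3(BJ)/ma-def2-SVP (with p functions on hydrogen) in a conductor-like polarizable continuum model of water. The step has a -29.1 kcal/mol reaction energy in electronic energy between the minima at the two ends of the path at ωB97M-V/def2-TZVP//B3LYP-D3(BJ)/ma-def2-SVP (with p functions on hydrogen) in a conductor-like polarizable continuum model of water.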